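I read the drawing, and I begin at the atoms that react. The hydrogen member is drawn as `c1ccc([N-:9][N+:5]#[CH:2])cc1.c1csc([CH:1]=[O:4])c1>>c1ccc([N:9]2[N:5]=[CH:2][O:4][C@H:1]2c2cccs2)cc1`. In its first molecule, C2 carries a hydrogen and a triple bond to N5. N5 is joined to N9, and N9 bears the phenyl ring. Both members share the second molecule, `[O:4]=[CH:1]c1cccs1`. There, C1 carries a thiophene ring and a double bond to O4.

The chloro member starts from `Cl[C:2]#[N+:5][N-:9]c1ccccc1`. Chlorine replaces the hydrogen on C2. Nothing else differs.

Now the bonds. C2-O4 forms. N9-C1 forms. O4-C1 drops to a single bond, and C2-N5 drops to a double bond. A ring of five atoms closes, running C2, N5, N9, C1, O4. The varied group sits directly on C2, an atom that gains a bond. The phenyl and thiophene rings stay as they are in both members.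

I have three questions. What does the swap do to the barrier? What do the two transition states look like, bond by bond? Where does each step end?

The barrier comes first, and I fix the terms for it. Barriers are counted from the separated molecules; unless something else is named they are given in electronic energy, in the gas phase, at ωB97M-V/def2-TZVP//B3LYP-D3(BJ)/def2-SVP. Now the swap itself: from the hydrogen member to the chloro member the barrier in electronic energy above the separated molecules at ωB97M-V/def2-TZVP//B3LYP-D3(BJ)/def2-SVP in the gas phase goes down by 2.1 kcal/mol, from 6.0 kcal/mol to 3.9 kcal/mol.

On to the transition states. I need the terms for bond changes too. The bond orders are of Wiberg's kind, in the IAO basis, at B3LYP-D3(BJ)/def2-SVP.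

I start at C2-O4, the new bond on the atom that carries the varied group. How long is it in each optimised structure? In the calculation, C2-O4 at the transition state of the hydrogen member, 1.95 Å, is shorter than that bond at the transition state of the chloro member, 1.99 Å.

Then I turn to N9-C1, the other new bond. Its two atoms carry the phenyl and thiophene rings. I ask about its length, and about how far each new bond has come. The two members are about the same in the N9-C1 distance, the share of its change in bond order that C2-O4 has made and the share of its change in bond order that N9-C1 has made, all at the transition state.

Where on the path do these two saddle points sit? I commit to the computed answer: the transition state is early in both members.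

Now the end of the step, with the five-membered ring closed. The reaction energy in electronic energy between the separate, relaxed molecules of the two sides at ωB97M-V/def2-TZVP//B3LYP-D3(BJ)/def2-SVP in the gas phase for the hydrogen member, -53.7 kcal/mol, is higher than that for the chloro member, -58.5 kcal/mol.

One more look at the barrier remains, this time from the method that produced the geometries. The barrier in electronic energy above the separated molecules at B3LYP-D3(BJ)/def2-SVP in the gas phase for the chloro member, -0.6 kcal/mol, is lower than that for the hydrogen member, 2.0 kcal/mol.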